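The forecaster thought at once of a cycloaddition in which both new bonds would close within a single transition state. The structures as drawn allow that reading. In `C[CH:1]=[N+:3]=[N-:6].C[C:4]1=[CH:8]C1>>C[C@@H:1]1[N:3]=[N:6][C@H:8]2C[C@@:4]12C` the diazo compound offers a carbon end, C1, and a nitrogen end, N6, with N3 between them. The three-membered ring offers its double bond, C4-C8, where C4 bears a methyl group and C8 a hydrogen. C1-C4 forms and N6-C8 forms, and the product is a bicycle in which the small ring shares C4 and C8 with a new five-membered ring.

The forecaster reasoned that bending the two carbons of the ring double bond toward their new geometry would cost very little. It reasoned that the barrier should therefore come out well beneath that of an ordinary alkene partner. The forecaster argued that the methyl group on the diazo carbon would make C1 the better nucleophile, which should help further. The transition state was expected to come early on the path, with both partners still close to their free shapes. As to the two distances, the forecaster thought that C1 would push the carbon-carbon contact inward. It reasoned that the methyl group on C4 should push the same contact outward again, while N6 would reach C8 unopposed. The forecaster concluded that both distances should be long, and that the carbon-carbon one would be the slightly shorter of the two.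

For the naming used below, partner A is `C[CH:1]=[N+:3]=[N-:6]`, which bears C1, N3 and N6, and partner B is `C[C:4]1=[CH:8]C1`, which bears C4 and C8. The optimised saddle point, in which the reacting atoms close a ring of five atoms, carries a single imaginary frequency of 434i cm-1. In that structure the calculation finds C1-C4 measuring 2.33 Å at the transition state. On this carbon-carbon contact, the forecast of 2.30 Å for C1-C4 is 0.03 Å shorter than the calculated value and counts as a hit. The second contact appears with N6-C8 measuring 2.38 Å. The forecast of 2.40 Å for N6-C8 is 0.02 Å longer than the calculated value and counts as a hit.

The cost of reaching this geometry can be divided between the two molecules, and here an energy convention is needed: energies are given in electronic energy at ωB97M-V/def2-TZVP//B3LYP-D3(BJ)/def2-SVP in the gas phase, unless something else is named, and a barrier is counted from the separated molecules. The division shows that the 12.5 kcal/mol of electronic energy to distort partner A, the 7.6 kcal/mol of electronic energy to distort partner B and the electronic interaction energy of -12.8 kcal/mol between them add up to the barrier of 7.3 kcal/mol in electronic energy above the separated molecules at B3LYP-D3(BJ)/def2-SVP in the gas phase. The height of the saddle point also depends on the functional, and on the geometries optimised at B3LYP-D3(BJ)/def2-SVP, the saddle point's and those of the minima on both sides, the barrier in electronic energy above the separated molecules in the gas phase comes to 7.3 kcal/mol at B3LYP-D3(BJ)/def2-SVP, 11.4 kcal/mol at M06-2X/def2-TZVP, 9.9 kcal/mol at ωB97X-D/def2-SVP, 12.3 kcal/mol at ωB97X-D/def2-TZVP and 10.4 kcal/mol at ωB97M-V/def2-TZVP. Concerning that last value, the blind forecast of 9.0 kcal/mol for the barrier in electronic energy above the separated molecules at ωB97M-V/def2-TZVP//B3LYP-D3(BJ)/def2-SVP in the gas phase lies 1.4 kcal/mol under the calculated value and counts as a hit. At the far end of the path stands a -64.5 kcal/mol reaction energy in electronic energy between the separate, relaxed molecules of the two sides at ωB97M-V/def2-TZVP//B3LYP-D3(BJ)/def2-SVP in the gas phase.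

What remains is how far the bonds have come at the saddle point. Throughout, by bond order is meant the Wiberg bond order in the IAO basis, by charge the IAO charge, at B3LYP-D3(BJ)/def2-SVP. The analysis reports that C1-C4 stands at 27% of its change in bond order at the transition state, and that N6-C8 stands at 22% of its change in bond order. The double bond of the small ring retains a C4-C8 bond order of 1.60, and the dinitrogen unit shows an N3-N6 bond order of 2.30. With regard to the position of the saddle point on the path, the blind forecast that the transition state would be early holds: this is an early transition state.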